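What would someone think first on seeing `[H]/N=[C:8](\C#C)[C:4](=[O:1])[O:6]C` beside its products `[O+:1]#[C-:4]` and `[H]/N=[C:8](\C#C)[O:6]C`? The forecaster pictured a shift of the methoxy group from the acyl carbon to the neighbouring imine carbon. It reasoned that the oxygen would bridge the two carbons in a three-membered arrangement while the carbonyl fragment departs as a diatomic molecule.

What do the drawn structures themselves say? In the reactant C4 carries the carbonyl oxygen O1, the methoxy oxygen O6 and the imine carbon C8. In the products C4 keeps only O1. So C4-C8 breaks, C4-O6 breaks, and C8-O6 forms. The three reacting atoms C4, C8 and O6 make up a ring of three atoms at the transition state.

How high would the barrier be? The forecaster reasoned that the imine nitrogen and the alkynyl group would spread out electron deficiency developing on C8. It thought that the methoxy oxygen would migrate reasonably well, since its lone pairs could bind to both carbons of the bridge. Even so, the forecaster argued that two firm bonds at the acyl carbon would have to give at once in a tight three-centred geometry. It reasoned that the new bond and the strengthened carbon-oxygen bond of the diatomic would repay this only in the products. The forecaster therefore expected a high barrier.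

What would the saddle point look like? The forecaster expected C4-C8 to be well stretched but still partly bonding. It expected C8-O6 to be substantially formed, since the bridging oxygen should be bound to both carbons. The forecaster judged that breaking and making would be about equally advanced, so that the transition state should be central.

What does the geometry of the calculation show? The saddle point has 1.70 Å for C8-O6 and 1.63 Å for C4-C8 and 1.89 Å for C4-O6 at the transition state.

How far has each bond changed there? A word on the quantities: the bond orders are of Wiberg's kind, in the IAO basis and the charges are IAO charges, at B3LYP-D3(BJ)/def2-SVP on the data set's geometries. The calculation gives a bond order of 0.50 for C8-O6 at the transition state, a bond order of 0.73 for C4-C8 and a bond order of 0.42 for C4-O6. On how far each has come: C4-O6 has made 62% of its change in bond order, and C8-O6 has made 46% of its change in bond order. For the carbon-carbon bond, C4-C8 has made 19% of its change in bond order. Over all three, the three forming and breaking bonds have made 42% of their change in bond order on average. The carbonyl bond shows a bond order of 2.23 for C4-O1.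

Where does the charge sit? The calculation gives 0.41 e on C4, 0.28 e on C8 and -0.40 e on O6.

How are the energies stated? For all of them, the level is B3LYP-D3/TZVP in the gas phase and the energies are given in electronic energy, unless something else is named; a barrier is counted from the reactant as the data set optimised it on its own. The RGD1 data set gives the energies, at B3LYP-D3/TZVP; ours, on the set's geometries, are the bond orders and charges, at B3LYP-D3(BJ)/def2-SVP; the set assigned the saddle point to this reaction with a trained classifier, and it reports no path followed from it at a DFT level.

How high is the saddle point? The calculation gives a barrier of 76.2 kcal/mol in electronic energy at B3LYP-D3/TZVP in the gas phase (above the reactant as the data set optimised it on its own). Between the two sides it gives a 16.1 kcal/mol reaction energy in electronic energy at B3LYP-D3/TZVP in the gas phase (between the molecules of the two sides, each as the data set optimised it on its own). For the way back it gives a reverse barrier in electronic energy at B3LYP-D3/TZVP in the gas phase (above the separate products, each as the data set optimised it on its own) that comes to 60.1 kcal/mol.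

What became of the forecast, item by item? On the barrier: the blind forecast of 60.0 kcal/mol for the barrier in electronic energy at B3LYP-D3/TZVP in the gas phase (above the reactant as the data set optimised it on its own) was 16.2 kcal/mol too low. On the new bond: the blind forecast of 1.85 Å for C8-O6 at the transition state was 0.15 Å too long, which counts as a hit. On the carbon-carbon bond: the forecast of 2.00 Å for C4-C8 was 0.37 Å too long. On the position of the saddle point: the blind forecast that the transition state would be central holds: this is a central transition state.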